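Student: How high is the barrier when `[H]/N=C\C(C)(C)C(C)=O` splits into `CC(C)=C=N` and `CC=O`, and what does the transition state look like?

Let us begin with what a forecaster had in hand and what it lacked. It had the drawn structures, the list of bonds that change, and the method to be used. It had no energy, no length and no bond order from any calculation. The labelled reaction is `[H]/N=[CH:9]\[C:3](C)(C)[C:4](C)=O>>C[C:3](C)=[C:9]=N.C[CH:4]=O`. Reading it off the drawing: H9 sits on the imine carbon C9, C9 is joined to the quaternary carbon C3, and C3 carries two methyl groups and the acetyl carbon C4. In the step, C9-H9 breaks, C4-H9 forms and C3-C4 breaks. The acetyl group leaves with H9 as an aldehyde, and the other fragment keeps C3, C9 and the nitrogen. The reacting atoms C9, C3, C4 and H9 make a ring of four atoms at the transition state.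

From that alone, the forecaster reasoned that the hydrogen would have to cross a tight four-membered ring. It expected both partial bonds of the hydrogen to be bent away from their ideal directions. The forecaster thought that no cyclic stabilisation of the kind found in longer hydrogen transfers would be available. It expected only some help from the groups: the methyl groups on C3 should support the developing cumulated carbon, and the carbonyl oxygen should make C4 a fair acceptor of a hydrogen with hydridic character. The forecaster judged that the cumulene product would be a costly one to make, and it concluded that the barrier would stay above those of six-centre fragmentations. For the geometry, the forecaster pictured the hydrogen roughly midway between its two carbons, with the breaking bond expected to be somewhat the shorter of the two. The forecaster reasoned that forming and breaking would be comparably advanced, so it guessed a central transition state.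

Now to the optimised structures, geometry first. At the start of the path the hydrogen is bound as drawn, with C9-H9 at 1.11 Å at the reactant end of the path. The saddle point then has C9-H9 at 1.77 Å at the transition state. For this breaking bond, the forecast of 1.35 Å for C9-H9 is 0.42 Å shorter than the calculated value. On the other side of the hydrogen the calculation finds C4-H9 at 1.26 Å. The forecast of 1.45 Å for C4-H9 is 0.19 Å longer than the calculated value. The carbon-carbon bond of the ring goes from C3-C4 at 1.55 Å at the reactant end of the path to C3-C4 at 1.71 Å at the transition state.

How far has each bond come? A word on definitions is needed here: charges are IAO charges and bond orders are Wiberg bond orders in the IAO basis, at B3LYP-D3(BJ)/def2-SVP. By that count, C9-H9 stands at 80% of its change in bond order at the transition state, and C4-H9 stands at 71% of its change in bond order. For the third bond, C3-C4 stands at 25% of its change in bond order. Over the whole set, the three forming and breaking bonds have made 59% of their change in bond order on average. As for the sequence, along the path C9-H9 and C4-H9 change together, and along the path C9-H9 changes before C3-C4. On the position of the saddle point along the path, the blind forecast that the transition state would be central holds: this is a central transition state.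

That leaves your question about the height. The convention comes first: what follows is electronic energy at M06-2X/def2-TZVP on geometries from B3LYP-D3(BJ)/def2-SVP in the gas phase wherever nothing else is named, with each barrier counted from the minimum at the reactant end of the path. The products lie at a reaction energy of 25.7 kcal/mol in electronic energy between the minima at the two ends of the path at M06-2X/def2-TZVP//B3LYP-D3(BJ)/def2-SVP in the gas phase. The climb to the four-membered ring is a barrier in electronic energy above the minimum at the reactant end of the path at M06-2X/def2-TZVP//B3LYP-D3(BJ)/def2-SVP in the gas phase that comes to 84.9 kcal/mol. Set against that number, the blind forecast of 65.0 kcal/mol for the barrier in electronic energy above the minimum at the reactant end of the path at M06-2X/def2-TZVP//B3LYP-D3(BJ)/def2-SVP in the gas phase lies 19.9 kcal/mol under the calculated value.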